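The forecaster saw the two drawn reactants, the drawn product, the list of bonds that change and the method to be used; it saw no energy, no length and no bond order. The reaction is `C/[CH:5]=[CH:3]\N.[H]/N=[C:6](\C)[OH:1]>>[H]/N=[C:6](\C)[C@@H:3](N)[C@@H:5](C)[OH:1]`. As for the names used below, partner A is `[H]/N=[C:6](\C)[OH:1]`, which bears O1 and C6, and partner B is `C/[CH:5]=[CH:3]\N`, which bears C3 and C5. Read off the drawings, C6 carries a methyl group, an imine nitrogen and the hydroxyl oxygen O1, while C3 carries an amino group and C5 a methyl group. In the product C6-C3 is a new bond, O1-C5 is a new bond, and C6-O1 is lost, so the hydroxyl group moves from C6 to C5. The four reacting atoms C6, C3, C5 and O1 close a ring of four atoms at the transition state.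

The forecaster reasoned that such a four-centre exchange would be costly, because all the changing bonds would be partial at once and orbital overlap would be poor. It reasoned that the amino group should make C5 the nucleophilic end of the alkene, so that the oxygen would arrive at the electronically mismatched carbon. The forecaster judged that the hydroxyl group would leave C6 poorly where no proton is transferred. The forecaster thought that the imine nitrogen could steady C6 only weakly as the oxygen departs. It expected some relief from the amino and imine groups, which should keep the barrier under that of the worst purely hydrocarbon cases. The forecaster assumed that the step would release a moderate amount of energy, and it inferred that the saddle point should lie toward the middle of the path. It pictured C6-O1 as stretched well beyond its normal length but not yet severed, and it expected O1-C5 to be still long.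

The geometry of the optimised saddle point comes before the energy. The ring-closing contact from oxygen to carbon shows an O1-C5 distance of 1.93 Å at the transition state, against an O1-C5 distance of 1.41 Å at the product end of the path. On this contact, the blind forecast of 2.05 Å for O1-C5 at the transition state was 0.12 Å too long, which counts as a hit. The bond that has to be given up starts with a C6-O1 distance of 1.35 Å at the reactant end of the path, and at the saddle point the structure has a C6-O1 distance of 1.53 Å at the transition state. The forecast of 1.95 Å for C6-O1 was 0.42 Å too long. The new carbon-carbon contact is found with a C6-C3 distance of 1.79 Å.

How far each bond has come is counted in bond orders: by bond order is meant the Wiberg bond order in the IAO basis, by charge the IAO charge, at B3LYP-D3(BJ)/def2-SVP. On that scale C6-C3 has covered 64% of the way to its product bond order at the transition state, and O1-C5 has covered 40% of the way to its product bond order. C6-O1 has covered 31% of the way to its product bond order. Over the whole set, on average the three forming and breaking bonds stand at 45% of their change in bond order. Concerning the place of the saddle point on the path, the blind forecast that the transition state would be central holds: the saddle point is central.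

The remaining question is the height of the climb. The convention is this: barriers are counted from the separated molecules; unless something else is named they are given in electronic energy, in the gas phase, at ωB97M-V/def2-TZVP//B3LYP-D3(BJ)/def2-SVP. A split of the energy into its parts is available at the level of the geometry, where the 36.8 kcal/mol of electronic energy to distort partner A, the 25.1 kcal/mol of electronic energy to distort partner B and the electronic interaction energy of -2.4 kcal/mol between them add up to the barrier of 59.5 kcal/mol in electronic energy above the separated molecules at B3LYP-D3(BJ)/def2-SVP in the gas phase. With the refined energy the calculation arrives at a barrier of 62.8 kcal/mol in electronic energy above the separated molecules at ωB97M-V/def2-TZVP//B3LYP-D3(BJ)/def2-SVP in the gas phase. Set against that value, the blind forecast of 49.0 kcal/mol for the barrier in electronic energy above the separated molecules at ωB97M-V/def2-TZVP//B3LYP-D3(BJ)/def2-SVP in the gas phase was 13.8 kcal/mol too low.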